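On seeing `COC[NH2+:3][BH3-:4].FC(F)(F)[C:5](C1CC1)=[O:6]>>COC[NH:3][BH2:4].FC(F)(F)[C@H:5](C1CC1)[OH:6]` the forecaster thought the carbonyl group strongly activated. As drawn, from left to right, this step is a transfer of two hydrogens from an amine borane to a carbonyl group. Partner A is `[BH3-:4][NH2+:3]COC`, which bears H3, H4, N3 and B4, and partner B is `[O:6]=[C:5](C1CC1)C(F)(F)F`, which bears C5 and O6. Partner A joins boron directly to nitrogen and carries a methoxymethyl group on that nitrogen. Partner B holds a trifluoromethyl group and a cyclopropyl ring of three carbons on its carbonyl carbon. N3 bears H3 and B4 bears H4. In the products the former H3 sits on O6 and the former H4 sits on C5, so H3-N3 and B4-H4 break while H3-O6 and H4-C5 form.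

It reasoned that the trifluoromethyl group would draw electron density from C5 and would stabilise the charge developing on O6. The forecaster reasoned that the cyclopropyl group might give back some electron density, and that this would offset the effect only in part. The forecaster argued that the methoxymethyl group should make H3 more acidic, and that boron should keep its hydridic character. The forecaster concluded that these effects should ease the climb from the complex. The forecaster reasoned that a strongly exothermic step should have an early transition state. The forecaster pictured H4-C5 as partly made at that point, and it pictured H3-N3 as slightly stretched.

Turning to the calculation, the setting, unless another is named: enthalpy, ωB97M-V/def2-TZVP//B3LYP-D3(BJ)/def2-SVP, the gas phase, with a barrier measured from the complex of the two partners. The path runs in one stage. How high is the climb from the complex? On the geometries optimised at B3LYP-D3(BJ)/def2-SVP, the saddle point's and those of the minima on both sides, the barrier in enthalpy above the complex of the two partners in the gas phase comes to 3.8 kcal/mol at B3LYP-D3(BJ)/def2-SVP, 6.9 kcal/mol at B3LYP-D3(BJ)/6-31G(d), 4.6 kcal/mol at M06-2X/6-311+G(d,p), 6.3 kcal/mol at ωB97X-D/6-311+G(d,p) and 7.2 kcal/mol at ωB97M-V/def2-TZVP. The blind forecast of 17.0 kcal/mol for the barrier in enthalpy above the complex of the two partners at ωB97M-V/def2-TZVP//B3LYP-D3(BJ)/def2-SVP in the gas phase was 9.8 kcal/mol too high. For the step as a whole, the calculation has a reaction energy of -21.2 kcal/mol between the minima at the two ends of the path, in enthalpy at ωB97M-V/def2-TZVP//B3LYP-D3(BJ)/def2-SVP in the gas phase.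

The geometry of the saddle point comes next. For H4-C5 the optimised path has an H4-C5 distance of 1.11 Å at the product end of the path and an H4-C5 distance of 1.44 Å at the transition state. The forecast of 1.50 Å for H4-C5 was 0.06 Å too long, which counts as a hit. On the nitrogen side, the computed structures have an H3-N3 distance of 1.03 Å at the reactant end of the path and an H3-N3 distance of 1.11 Å at the transition state. The forecast of 1.10 Å for H3-N3 was 0.01 Å too short, which counts as a hit. At boron the path has a B4-H4 distance of 1.23 Å at the reactant end of the path and a B4-H4 distance of 1.35 Å at the transition state. At oxygen it has an H3-O6 distance of 0.97 Å at the product end of the path and an H3-O6 distance of 1.44 Å at the transition state.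

Two definitions are needed before the electrons are followed. By bond order is meant the Wiberg bond order in the IAO basis, by charge the IAO charge, at B3LYP-D3(BJ)/def2-SVP. Next come the frontier orbitals of the two partners. The gap from the HOMO of partner B to the LUMO of partner A at B3LYP-D3(BJ)/def2-SVP, 8.4 eV, is larger than the gap from the HOMO of partner A to the LUMO of partner B at B3LYP-D3(BJ)/def2-SVP, 5.6 eV. On charge, partner A has given up 0.28 e of charge at the transition state, and partner B has taken up 0.28 e of charge at the transition state. Bending each molecule into its saddle-point shape has a price. The electronic distortion energy of partner B at B3LYP-D3(BJ)/def2-SVP in the gas phase, 13.7 kcal/mol, is smaller than that of partner A, 16.9 kcal/mol. Once distorted, the two partners meet with an electronic interaction energy of -34.3 kcal/mol between the two distorted partners at the transition state at B3LYP-D3(BJ)/def2-SVP in the gas phase.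

What remains is the question of how far the bonds have come. The bond order of H4-C5 at the transition state, 0.37, is larger than that of H3-O6, 0.23, and the bond order of B4-H4 at the transition state, 0.55, is smaller than that of H3-N3, 0.65. Around H4, H4-C5 has covered 41% of the way to its product bond order at the transition state, and B4-H4 has covered 44% of the way to its product bond order. Around H3, H3-O6 has covered 24% of the way to its product bond order, and H3-N3 has covered 23% of the way to its product bond order. Over all four bonds, on average the four forming and breaking bonds stand at 33% of their change in bond order, with a synchronicity of 0.81 at the transition state. The blind forecast that the transition state would be early holds: the saddle point is early.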